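Note to self, reading the reacting atoms straight off the drawing: `[CH:5]#[N+:4][S-:7].COC(=O)[C:8]#[C:3]C(F)(F)F>>COC(=O)[c:8]1[s:7][n:4][cH:5][c:3]1C(F)(F)F`. The step drawn here, read from left to right, is a 1,3-dipolar cycloaddition of a nitrile sulfide to an alkyne. The left side has two molecules. The nitrile sulfide `[CH:5]#[N+:4][S-:7]` is a chain of three heavy atoms: C5 at one end carries a single hydrogen, N4 in the middle has a formal plus charge, and S7 at the other end has a formal minus charge. The alkyne `COC(=O)[C:8]#[C:3]C(F)(F)F` has its triple bond between C8 and C3, with the methyl ester group on C8 and the trifluoromethyl group on C3. Neither alkyne carbon carries a hydrogen. The right side has one molecule, the product `COC(=O)[c:8]1[s:7][n:4][cH:5][c:3]1C(F)(F)F`, a five-membered ring made of S7, N4, C5, C3 and C8. Two bonds are new: C5-C3 joins the hydrogen-bearing carbon of the nitrile sulfide to the carbon with the trifluoromethyl group, and S7-C8 joins the sulfur to the carbon with the ester group. No link between two atoms is gone outright, but C5-N4 and C3-C8, each drawn triple on the left, are ring bonds on the right and no longer triple. The plus on N4 and the minus on S7 are gone from the drawing of the product. Each reaction energy is the difference between the separate, relaxed molecules of the two sides: what the product side has, less what the reactant side has; geometries, harmonic frequencies and energies are all computed at B3LYP-D3(BJ)/def2-SVP in the gas phase; in this class two molecules become one; free energies are for ideal gases at 298.15 K, each species at 1 atm. In electronic energy the reaction energy is -92.4 kcal/mol, in free energy -73.2 kcal/mol: this step's correction comes to +19.2 kcal/mol. By itself the entropy term is +16.0 kcal/mol: of two molecules' translation and rotation only one molecule's is left in the product; beside the entropy term stands +3.2 kcal/mol of zero-point energy and thermal enthalpy. Over 22,021 computed steps of every class in which two molecules become one (up to 28 non-hydrogen atoms), the corrections have their median at +18.1 kcal/mol; +16.1 kcal/mol to +19.7 kcal/mol holds four in five; where no class is known, add 18.1 kcal/mol to the electronic reaction energy and keep a margin of 2.0 kcal/mol. That margin comes from the classes counted, most of them cycloadditions, and does not hold for every class: many steps that join two molecules add only about 15 kcal/mol. In this class by itself 396 steps are counted: a median correction of +17.4 kcal/mol, with four in five from +15.9 kcal/mol to +19.4 kcal/mol; this step lies inside that range. With the class known, add 17.4 kcal/mol to a further step's electronic reaction energy to get the one in free energy, with a margin of 2.0 kcal/mol (how far that range reaches from its median); both margins are on the correction between the two kinds of energy, neither on the level's own error. On this step, by the count of molecules alone, -92.4 kcal/mol plus 18.1 kcal/mol gives -74.3 kcal/mol, 1.1 kcal/mol from the computed -73.2 kcal/mol: inside the count's margin of 2.0 kcal/mol. The class's rule on this step: -92.4 kcal/mol plus 17.4 kcal/mol gives -75.0 kcal/mol, 1.8 kcal/mol from the computed -73.2 kcal/mol, inside the class's margin of 2.0 kcal/mol; of the two the rule by the count of molecules lands nearer.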